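Which groups sit on or next to the reacting atoms of `C[N-:6][N+:7]#[C:9]c1c(F)c(F)c(F)c(F)c1F.CS(=O)(=O)[C:2]#[N:3]>>CS(=O)(=O)[c:2]1[n:6](C)[n:7][c:9](-c2c(F)c(F)c(F)c(F)c2F)[n:3]1`?

The step drawn here, read from left to right, is a 1,3-dipolar cycloaddition of a nitrile imine to a cyano group.

What does the first molecule carry? In `C[N-:6][N+:7]#[C:9]c1c(F)c(F)c(F)c(F)c1F` the reacting atoms form a chain: N6, N7, C9. N6 bears a methyl group and a formal negative charge. N7 bears a formal positive charge and is triple-bonded to C9. C9 carries a pentafluorophenyl group, a ring of six carbons with a fluorine on each of the five ring positions open to one.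

What does the second molecule carry? In `CS(=O)(=O)[C:2]#[N:3]` the cyano carbon C2 is bonded to the sulfur of a methylsulfonyl group, and C2 is triple-bonded to N3.

What stands on the product side? There is one molecule, the triazole `C[n:6]1[n:7][c:9](-c2c(F)c(F)c(F)c(F)c2F)[n:3][c:2]1S(C)(=O)=O`, with a ring of five atoms that runs C2, N6, N7, C9, N3 and closes back on C2. It is drawn with no formal charge.

Which bonds are new, and which are gone? Two bonds form. C9-N3 joins the aryl-bearing carbon of the first molecule to the nitrogen of the cyano group. N6-C2 joins the methyl-bearing nitrogen to the cyano carbon, which places the methyl group and the methylsulfonyl group on neighbouring ring atoms. No bond breaks. C9-N7 and N3-C2, each drawn triple on the left, are ring bonds on the right, and the product is drawn with no triple bond.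

The geometries come from B3LYP-D3(BJ)/def2-SVP and stay the same at both levels; a reaction energy is the difference between the separate, relaxed molecules of the two sides; the energies are electronic, in the gas phase.

From B3LYP/def2-SVP to B3LYP-D3(BJ)/def2-SVP this step's reaction energy goes from -87.5 kcal/mol to -94.9 kcal/mol, a shift of -7.4 kcal/mol.

Among the 76 steps counted for this class, the same change of level shifts the reaction energy by -6.4 kcal/mol in the median, by -7.6 kcal/mol to -4.6 kcal/mol in eight of ten; this step is among those counted and lies inside that span.

With a further step of this class in hand, the class's rule gives that step's reaction energy at B3LYP-D3(BJ)/def2-SVP as the one at B3LYP/def2-SVP less 6.4 kcal/mol, allowing 1.8 kcal/mol (how far that span reaches from its median); the margin is on the shift between the two levels alone, not on how accurate either level is.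

Applied to this step, the rule turns -87.5 kcal/mol into -93.9 kcal/mol (less 6.4 kcal/mol); at B3LYP-D3(BJ)/def2-SVP the calculation gives -94.9 kcal/mol, a gap of 1.0 kcal/mol, inside the margin; without the median shift the two values lie 7.4 kcal/mol apart.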